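In `C[C:9]([CH3:1])=[C:4](C)[C:3](c1ccco1)=[O:6]>>C[C:9](=[CH2:1])/[C:4](C)=[C:3](/c1ccco1)[OH:6]`, the bond to be made is H1-O6 and the bond to be broken is H1-C1. The step drawn here, read from left to right, is a [1,5] sigmatropic shift of hydrogen from a methyl group, cis to the carbonyl group, to the oxygen of an enone or enal, giving a dienol. The reactant is a ketone whose carbonyl carbon C3 carries O6, a furan ring and C4. The furan ring is joined to C3 through the ring carbon next to the ring oxygen. C4 bears a methyl group of its own and stands in a double bond to C9. C9 carries two methyl groups; C1 is the carbon of one of them, and H1 is one of the three hydrogens on C1. The atoms C1, C9, C4, C3 and O6 form an unbroken chain, with H1 on one end in the reactant and on the other end in the product. C1-C9 rises to a double bond, and C1 becomes a methylene end with two hydrogens. C9-C4 drops to a single bond, which links the two carbon-carbon double bonds of the product. C4-C3 rises to a double bond, with O6 and C9 drawn cis across it. C3-O6 drops to a single bond, and O6 now bears the former H1 as a hydroxyl group. The two barriers are taken from the reactant at its lowest located minimum; one level serves throughout, B3LYP-D3(BJ)/def2-SVP, for geometries and harmonic frequencies too; free energies are for an ideal gas at 1 atm, 298.15 K; in this class one molecule passes through the saddle point. To the electronic barrier are added the changes in zero-point energy and thermal enthalpy and the entropy term, which is minus the temperature times the change in entropy. This step has an electronic barrier of 26.0 kcal/mol; in free energy it stands at 24.6 kcal/mol: a correction of -1.4 kcal/mol. 225 steps of the class are counted: their median correction is -1.6 kcal/mol, and four of five run from -2.0 kcal/mol to -1.2 kcal/mol; this step's correction lies inside that range. To estimate a further step of this class, take 1.6 kcal/mol off its electronic barrier and expect to be within 0.4 kcal/mol, as for at least four in five counted steps. Here: 24.4 kcal/mol with the median correction, 24.6 kcal/mol by the calculation: 0.2 kcal/mol apart, inside the margin.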